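The question: for the step `O=[C:9]=[C:3](Cl)Cl.[CH:7]#[CH:6]>>O=[C:9]1[C:3](Cl)(Cl)[CH:6]=[CH:7]1`, how far apart do two kinds of calculation place the barrier, where does that gap stand among steps of its class, and what is to be allowed for on a next step of that class?

On the ketene `O=[C:9]=[C:3](Cl)Cl`, two chlorine atoms sit on C3, and a double bond joins C3 to C9. C9 carries the oxygen atom through a second double bond and bears nothing else. The alkyne `[CH:7]#[CH:6]` has one hydrogen atom on each of C6 and C7 and a triple bond between them; it carries no other group at either end. The step drawn here, read from left to right, is a [2+2] cycloaddition of a ketene with an alkyne to a cyclobutenone.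

Two bonds form, each joining an atom of the ketene to an atom of the alkyne. C3-C6 forms between the carbon with the two chlorine atoms and one alkyne carbon. C9-C7 forms between the carbon with the oxygen atom and the other alkyne carbon. C3-C9 drops to a single bond. C7-C6, a triple bond on the left of the drawing, stands as a double bond on the right. The carbon-oxygen double bond, the two carbon-chlorine bonds and the two carbon-hydrogen bonds are drawn alike on both sides. The product `O=[C:9]1[C:3](Cl)(Cl)[CH:6]=[CH:7]1` holds a new four-membered carbon ring, with two ring atoms from each reactant. In it C3 bears the two chlorine atoms, C9 the oxygen of a ring carbonyl group, and C6 and C7 one hydrogen atom each.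

On geometries from B3LYP-D3(BJ)/def2-SVP throughout: electronic energies in the gas phase, with barriers from the separated molecules. Between B3LYP/def2-SVP and B3LYP-D3(BJ)/def2-SVP this step's barrier moves by -4.7 kcal/mol: from 20.3 kcal/mol to 15.6 kcal/mol. Its class, 51 steps computed alike, has a median of -6.5 kcal/mol for that change, with eight of ten from -8.1 kcal/mol to -4.7 kcal/mol: this step lies at the upper edge of that span. For a next step of this class computed alike: add the class's median to the barrier at B3LYP/def2-SVP and allow for 1.8 kcal/mol: in eight of ten or more of these steps the sum lay that near the barrier at B3LYP-D3(BJ)/def2-SVP. On this step itself 20.3 kcal/mol with the median added gives 13.8 kcal/mol, 1.8 kcal/mol from the 15.6 kcal/mol at B3LYP-D3(BJ)/def2-SVP: within that allowance; taken as it is, the barrier at B3LYP/def2-SVP misses that at B3LYP-D3(BJ)/def2-SVP by 4.7 kcal/mol; this step is itself among the 51 steps counted.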